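`Brc1ccc([C:5]#[N+:6][CH2-:7])cc1.Fc1cc(F)cc([C:3]#[N:2])c1`

Question: what happens to the barrier and to the transition state of this ring closure when the 3,5-difluorophenyl group on C3 is exchanged for a propyl group?

Answer: two bonds form, C5-C3 and C7-N2, and the reaction as drawn for the 3,5-difluorophenyl member is `Brc1ccc([C:5]#[N+:6][CH2-:7])cc1.Fc1cc(F)cc([C:3]#[N:2])c1>>Fc1cc(F)cc([C:3]2=[N:2][CH2:7][N:6]=[C:5]2c2ccc(Br)cc2)c1`. The bonds C3-N2 and C5-N6, triple in the starting molecules, are drawn as double bonds in the product. The product carries a five-membered ring. The partner `[CH2-][N+]#Cc1ccc(Br)cc1` stays the same in both members, and only the molecule that brings C3 and N2 changes, from `[N:2]#[C:3]c1cc(F)cc(F)c1` to `CCC[C:3]#[N:2]`. The varied group sits directly on C3, an atom that gains a bond.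

Several questions are open. How high is the barrier in each member? How far have the new bonds come at the transition state? What charge sits on the atoms that meet? Where does the step end?

For the energies, here the level is ωB97M-V/def2-TZVP//B3LYP-D3(BJ)/def2-SVP in the gas phase, energies are told in electronic energy and a barrier is measured from the separated molecules, save where something else is named. Going from the 3,5-difluorophenyl member to the propyl member raises the barrier in electronic energy above the separated molecules at ωB97M-V/def2-TZVP//B3LYP-D3(BJ)/def2-SVP in the gas phase by 3.0 kcal/mol, from 5.7 kcal/mol to 8.7 kcal/mol.

Each transition state comes next, and the bond orders are of Wiberg's kind, in the IAO basis and the charges are IAO charges, at B3LYP-D3(BJ)/def2-SVP. Where on the path does it stand? The transition state is early in both members. In the overall progress of the step, the two members are about the same in the mean share of their change in bond order that the two forming bonds have made, the charge on C7, the charge on C3 and the synchronicity, all at the transition state.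

The group stands on C3. The bond to ask about now is C5-C3, and beside it C7-N2. How do these two stand against each other? C5-C3 and C7-N2 are about equally far along at the transition state of the 3,5-difluorophenyl member. C5 is the carbon that meets C3, and there the charge on C5 at the transition state of the propyl member, -0.02 e, is more negative than that at the transition state of the 3,5-difluorophenyl member, 0.01 e. N2 is bonded to C3 and meets C7, and at this atom the charge on N2 at the transition state of the propyl member, -0.32 e, is more negative than that at the transition state of the 3,5-difluorophenyl member, -0.29 e.

Both members end in the five-membered ring drawn above. For the end of the step, the reaction energy in electronic energy between the separate, relaxed molecules of the two sides at ωB97M-V/def2-TZVP//B3LYP-D3(BJ)/def2-SVP in the gas phase for the propyl member, -62.1 kcal/mol, is higher than that for the 3,5-difluorophenyl member, -65.6 kcal/mol.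

Back to the barrier once more: the barrier in electronic energy above the separated molecules at B3LYP-D3(BJ)/def2-SVP in the gas phase for the 3,5-difluorophenyl member, 2.8 kcal/mol, is lower than that for the propyl member, 5.8 kcal/mol.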